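The forecaster could see the two structures, the bonds that change and what was being asked. It could see no number of the calculation: no energy, no length, no bond order.

The reaction as drawn is `C[C:1]#[N+:8][CH2-:9].CN(C)C(=O)[C:4]#[CH:3]>>CN(C)C(=O)[C:4]1=[CH:3][CH2:9][N:8]=[C:1]1C`. As drawn, from left to right, this step is a 1,3-dipolar cycloaddition of a nitrile ylide to an alkyne. Partner A is `[CH2-:9][N+:8]#[C:1]C`, which bears C1, N8 and C9, and partner B is `[CH:3]#[C:4]C(=O)N(C)C`, which bears C3 and C4.

What do the drawings show? In partner A, C1 carries a methyl group and is joined to N8, which holds the formal positive charge. N8 is joined to C9, a methylene end with the formal negative charge. In partner B, C3 is the terminal alkyne carbon, and C4 carries the dimethylamide group through its carbonyl carbon. Two bonds form, C1-C4 and C9-C3. The product holds a five-membered ring with one nitrogen atom in it. The ring atoms of the product are C1, N8, C9, C3 and C4. There C4 and C3 share a double bond, C1-N8 has dropped from a triple to a double bond, the methyl group stays on C1, and the dimethylamide group stays on C4.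

Which atoms should find each other? The forecaster reasoned that partner A would act as a strongly nucleophilic dipole. It thought that the reactive end would be the carbanion-like C9, with C1 as the electrophilic end, but this is probably mistaken, as the nucleophilic end of such a nitrile ylide is usually the nitrile carbon, C1. The forecaster argued that the dimethylamide group would pull electron density away and leave C3 the most electron-poor site of partner B. It concluded that C9 should attack C3. The forecaster reasoned that the negative charge developing on C4 would spread into the amide carbonyl.

How would that pairing show in the transition state? The forecaster expected C9-C3 to be much shortened there. It expected C1-C4 to stay long, with only weak interaction between the two carbons.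

How high should the barrier be? The forecaster reasoned that a strong donor and a decent acceptor would leave a small frontier orbital gap. It concluded that the barrier above the complex should be low.

And where on the path should the transition state lie? The forecaster judged that the step should be strongly exothermic because two sigma bonds would form from a pi bond and a dipole. It inferred that the transition state should be early, with long forming bonds.

Now the energies. What follows is enthalpy at ωB97M-V/def2-TZVP on geometries from B3LYP-D3(BJ)/def2-SVP in the gas phase, with each barrier counted from the complex of the two partners, wherever nothing else is named. How high is the climb from the complex? The calculation gives a 7.6 kcal/mol barrier at ωB97M-V/def2-TZVP//B3LYP-D3(BJ)/def2-SVP in the gas phase, in enthalpy, above the complex of the two partners. The blind forecast of 7.0 kcal/mol for the barrier in enthalpy above the complex of the two partners at ωB97M-V/def2-TZVP//B3LYP-D3(BJ)/def2-SVP in the gas phase was 0.6 kcal/mol too low, which counts as a hit. The computed profile also carries a -89.1 kcal/mol reaction energy at ωB97M-V/def2-TZVP//B3LYP-D3(BJ)/def2-SVP in the gas phase, in enthalpy, between the minima at the two ends of the path.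

Does the path pause on the way? Along the path the bonds change in one stage.

What does it cost to distort the two partners? The electronic distortion energy of partner B at B3LYP-D3(BJ)/def2-SVP in the gas phase, 4.1 kcal/mol, is smaller than that of partner A, 10.0 kcal/mol. Set against that, the calculation finds an electronic interaction energy of -15.1 kcal/mol between the two distorted partners at the transition state at B3LYP-D3(BJ)/def2-SVP in the gas phase.

Which frontier orbitals face each other across the narrower gap? The computed orbitals include the HOMO of partner A at -5.3 eV at B3LYP-D3(BJ)/def2-SVP and the LUMO of partner B at -0.9 eV at B3LYP-D3(BJ)/def2-SVP. The gap from the HOMO of partner B to the LUMO of partner A at B3LYP-D3(BJ)/def2-SVP, 6.7 eV, is larger than the gap from the HOMO of partner A to the LUMO of partner B at B3LYP-D3(BJ)/def2-SVP, 4.4 eV.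

Now the distance between C1 and C4. The optimised transition state has C1-C4 at 2.49 Å at the transition state. The forecast of 2.85 Å for C1-C4 was 0.36 Å too long.

The other new bond is C9-C3. The same structure has C9-C3 at 2.50 Å. The forecast of 2.22 Å for C9-C3 was 0.28 Å too short. Side by side, C1-C4 at the transition state, 2.49 Å, and C9-C3, 2.50 Å, are about the same. For scale, the computed path has C1-C4 at 1.49 Å at the product end of the path and C9-C3 at 1.50 Å.

The bond orders are of Wiberg's kind, in the IAO basis and the charges are IAO charges, at B3LYP-D3(BJ)/def2-SVP. Does charge pass between the partners on the way up? Partner A has given up 0.18 e of charge at the transition state, and partner B has taken up 0.18 e of charge at the transition state.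

What has become of the bonds drawn in the partners? The computed structure shows a bond order of 2.62 for C4-C3 at the transition state and a bond order of 1.43 for C9-N8.

And how far have the new bonds come? The bond order of C1-C4 at the transition state, 0.15, is smaller than that of C9-C3, 0.22. C1-C4 has covered 14% of the way to its product bond order at the transition state, and C9-C3 has covered 21% of the way to its product bond order. On average the two forming bonds stand at 17% of their change in bond order. The blind forecast that the transition state would be early holds: the transition state is early.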